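Which bonds change in the step `COC(=O)[C:2]1=[C:7](c2cc(F)cc(F)c2)[C@@H:3]2O[C@H:9]1[CH:4]=[CH:1]2>>COC(=O)[c:2]1[c:7](-c2cc(F)cc(F)c2)[cH:3]o[cH:9]1.[CH:1]#[CH:4]`, and what does the calculation give for its barrier?

The step drawn here, read from left to right, is a retro-Diels-Alder loss of an alkyne from a 7-oxanorbornadiene to a furan.

The methyl ester group sits on C2 and a phenyl group with fluorine at both meta positions sits on C7; these two carbons share the double bond C7-C2 of the reactant `COC(=O)[C:2]1=[C:7](c2cc(F)cc(F)c2)[C@H:3]2[CH:1]=[CH:4][C@@H:9]1O2`. C7 is joined to the bridgehead C3, and C2 to the bridgehead C9. Each bridgehead bears one hydrogen and is bonded to the bridging oxygen. The other carbon bridge between them runs from C1 to C4: C1 is bonded to C3, C4 is bonded to C9, and C4-C1 is a double bond with one hydrogen on each of its carbons. The carbon skeleton is a six-membered ring of C2, C7, C3, C1, C4 and C9, and the oxygen spans C3 and C9, closing two five-membered rings.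

Two bonds break: C3-C1 and C9-C4. The pair C1 and C4 leaves as the acetylene `[CH:1]#[CH:4]`, and C4-C1 rises to a triple bond. In the remaining ring, C3-C7 rises to a double bond, C2-C9 rises to a double bond, and C7-C2 drops to a single bond. The new molecule is the furan `COC(=O)[c:2]1[cH:9]o[cH:3][c:7]1-c1cc(F)cc(F)c1`: its five-membered ring holds the oxygen, C3, C7, C2 and C9, with the ester group on C2, the fluorinated phenyl group on C7 and one hydrogen on each of C3 and C9.

Barriers from the reactant at its lowest located minimum, in electronic energy, in the gas phase, on geometries optimised at B3LYP-D3(BJ)/def2-SVP.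

This step's barrier is 38.7 kcal/mol at B3LYP-D3(BJ)/def2-SVP and 37.1 kcal/mol at B3LYP-D3(BJ)/def2-TZVP: it moves by -1.6 kcal/mol.

That move has a median of -1.6 kcal/mol in its class (153 steps computed alike) and runs from -2.4 kcal/mol to -1.2 kcal/mol in eight of ten: this step lies inside that span.

In eight of ten or more of these steps the class's median, added to the barrier at B3LYP-D3(BJ)/def2-SVP, gave the barrier at B3LYP-D3(BJ)/def2-TZVP to within 0.8 kcal/mol: on a next step of the class computed alike allow for that much.

For this step the sum is 37.1 kcal/mol and the barrier at B3LYP-D3(BJ)/def2-TZVP 37.1 kcal/mol: 0.0 kcal/mol apart, within the allowance.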